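From `C[C@@:6]12[N:1]=[N:3][C@@H:8]([N:10]=[N:5]1)[C:11](C)=[C:4]2C(F)(F)F>>C[c:6]1[n:1][n:3][cH:8][c:11](C)[c:4]1C(F)(F)F.[N:10]#[N:5]`, the bonds that have to be broken are C6-N5 and N10-C8, and no pair of atoms unbonded in the reactant has to be joined. The step drawn here, read from left to right, is a retro-Diels-Alder loss of dinitrogen from the bicyclic adduct of an azine and an alkyne. The reactant `C[C:11]1=[C:4](C(F)(F)F)[C@:6]2(C)[N:1]=[N:3][C@H:8]1[N:10]=[N:5]2` is one bicyclic molecule whose two bridgehead carbons, C6 and C8, are linked by three bridges of two atoms each: N1 and N3, N5 and N10, and the carbons C4 and C11, each pair drawn with a double bond. Both broken bonds end at the same bridge, N5 on C6 and N10 on C8. C6 carries a methyl group and C8 a hydrogen, while C4 bears the trifluoromethyl group and C11 a second methyl group. The atoms N5 and N10 depart as dinitrogen, `[N:10]#[N:5]`, and N5-N10 rises to a triple bond. The other product, `C[c:11]1[cH:8][n:3][n:1][c:6](C)[c:4]1C(F)(F)F`, is a pyridazine: a six-membered ring of C6, N1, N3, C8, C11 and C4, with its two nitrogens adjacent. C6-N1, C6-C4, C8-N3 and C8-C11, drawn single in the bicyclic reactant, gain double-bond character in that ring. N3-N1 and C4-C11, drawn double in the reactant, lose double-bond character there. The class is one in which one molecule becomes two; the two reaction energies told here are taken between the separate, relaxed molecules of the two sides, as the product side's energy less the reactant side's; the geometries, the harmonic frequencies and the energies all come from one level, B3LYP-D3(BJ)/def2-SVP in the gas phase; 298.15 K, every species an ideal gas at 1 atm. In electronic energy the reaction energy is -56.7 kcal/mol, in free energy -70.2 kcal/mol: this step's correction comes to -13.5 kcal/mol. -12.5 kcal/mol is the entropy term by itself: splitting one molecule into two trades vibration for translation and rotation; the remaining -1.0 kcal/mol of the correction comes from zero-point energy and thermal enthalpy. Leaving the class aside and counting all 8,144 computed steps in which one molecule becomes two, none larger than 24 non-hydrogen atoms, the corrections centre on a median of -15.1 kcal/mol, with four in five between -17.1 kcal/mol and -13.3 kcal/mol; without a class to go by, the estimate is the electronic reaction energy less 15.1 kcal/mol, give or take 2.0 kcal/mol. The margin is too narrow for some kinds of splitting, though, which take off about 18 kcal/mol. The 44 steps counted for this class have their median correction at -13.4 kcal/mol, and four in five of the corrections lie between -14.2 kcal/mol and -13.1 kcal/mol; the step told here stands inside that range. With the class known, take 13.4 kcal/mol off a further step's electronic reaction energy to get the one in free energy, with a margin of 0.8 kcal/mol, that range's farthest reach from its median; what the margin covers is the correction's spread, not the error of a reaction energy. For this step the count of molecules alone leads to -71.8 kcal/mol, the calculation to -70.2 kcal/mol: a gap of 1.6 kcal/mol, inside the count's margin of 2.0 kcal/mol. By the class's rule the estimate is -56.7 kcal/mol less 13.4 kcal/mol, or -70.1 kcal/mol: a gap of 0.1 kcal/mol to the computed -70.2 kcal/mol, inside that rule's margin of 0.8 kcal/mol; here the class's rule comes nearer.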